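The question is which bonds change in the step drawn below, and how its barrier stands within its class. In the reactant, `N#C[C:7]1=[C:9](c2ccc(Br)cc2)[O:5][C:8](=[O:4])[C:10]1=[O:3]`, a cyano group sits on C7 and a para-bromophenyl group sits on C9, and a double bond joins these two carbons. The ring of this reactant has five atoms: C7, C9, O5, C8 and C10. C8 carries the carbonyl oxygen O4, C10 carries the carbonyl oxygen O3, and the ring oxygen O5 links C8 to C9, while C8 and C10 are direct neighbours. The step as drawn reads `N#C[C:7]1=[C:9](c2ccc(Br)cc2)[O:5][C:8](=[O:4])[C:10]1=[O:3]>>N#C[C:7]([C:9](c1ccc(Br)cc1)=[O:5])=[C:10]=[O:3].[C-:8]#[O+:4]`. The step drawn here, read from left to right, is a loss of carbon monoxide from a furan-2,3-dione to an alpha-oxoketene. Two ring bonds break, and both of them end at C8: O5-C8 and C8-C10. C8 and O4 leave as `[C-:8]#[O+:4]`, where C8-O4, a double bond in the reactant, is drawn as a triple bond, with a formal negative charge on C8 and a formal positive charge on O4. The ring is open in `N#C[C:7](=[C:10]=[O:3])[C:9](=[O:5])c1ccc(Br)cc1`. O5-C9 rises to a double bond, which makes C9 a ketone carbon bearing the para-bromophenyl group. C7-C9 drops to a single bond. C10-C7 rises to a double bond, and C10 carries double bonds to both C7 and O3. C7 has three partners in this product: the cyano group, C9 and C10. A solvent model enters by single points alone, on the geometries optimised in the gas phase; the zero of every barrier is the reactant at its lowest located minimum; all barriers rest on electronic energies from B3LYP-D3(BJ)/def2-SVP. The barrier of this step is 32.6 kcal/mol in the gas phase, 35.3 kcal/mol in a conductor-like polarizable continuum model of acetonitrile, and the shift is +2.7 kcal/mol. Taking the 368 counted steps of the class together, the shifts centre on a median of +3.1 kcal/mol, with eight of ten inside +1.8 kcal/mol to +3.7 kcal/mol; this step belongs to those counted and lies within that span. For a further step that belongs to this class, add 3.1 kcal/mol to the value in the gas phase, and the result estimates that step's barrier in the conductor-like model of acetonitrile; the margin on that is 1.3 kcal/mol, the farthest that the span runs from its median; the margin takes up the spread of the shift: how near a continuum model comes to a real solvent is another matter. For the step at hand, 32.6 kcal/mol plus 3.1 kcal/mol gives 35.7 kcal/mol, beside 35.3 kcal/mol computed in the conductor-like model of acetonitrile; the two lie 0.4 kcal/mol apart, inside the margin; the barrier in the gas phase, left as it is, lies 2.7 kcal/mol from the value computed in the conductor-like model of acetonitrile.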